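I look at `[CH:5]#[C:4]C` and `C[N:3](C)[C:8](=O)O` and retell the forecast before I touch a number. The forecaster thought at once of a four-center reorganisation. It reasoned that such an arrangement gives the orbitals of the triple bond and of the carbon-nitrogen bond poor overlap at the same moment, so the barrier should be high. The forecaster reasoned that the partners would help somewhat. In the forecaster's view the nitrogen with its two methyl groups would be a good donor toward C4, and the carbonyl carbon C8 should take the terminal C5. The forecaster concluded that this help would trim the cost without removing it.

Now the geometry as the forecaster pictured it. The forecaster assumed that the carbon-nitrogen bond of the carbamic acid would be clearly stretched at the saddle point. It reasoned that the new carbon-carbon contact should be well short of a full bond and yet close to one. The forecaster argued that the triple bond would have to rehybridise before new bonds could appear. It judged the breaking bond to be partly gone, so the transition state should be central.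

I fix the bookkeeping myself. The labelled reaction is `C[C:4]#[CH:5].C[N:3](C)[C:8](=O)O>>C/[C:4](=[CH:5]/[C:8](=O)O)[N:3](C)C`. C8-C5 forms. N3-C4 forms. N3-C8 breaks. The reacting atoms form a ring of four atoms at the transition state. The product is one molecule, `C/C(=C/C(=O)O)N(C)C`.

Bond orders (Wiberg, IAO basis) and IAO charges are ours, at B3LYP-D3(BJ)/def2-SVP on the geometries of the RGD1 data set. The saddle point and the energies are that set's own: electronic energies at B3LYP-D3/TZVP in the gas phase, each side as the set optimised it, each molecule on its own. The set assigned the saddle point to this reaction with a trained classifier, and it reports no path followed from it at a DFT level.

I take the carbon-carbon contact as my opening question. How close is C8 to C5? The optimised saddle point has a C8-C5 distance of 2.47 Å at the transition state. On that contact: the forecast of 2.10 Å for C8-C5 came out 0.37 Å too short. Its bond order goes with it, and I note a C8-C5 bond order of 0.11.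

Next the bond that has to go. I find an N3-C8 distance of 1.50 Å, with an N3-C8 bond order of 0.86. The forecast of 1.90 Å for N3-C8 came out 0.40 Å too long.

The nitrogen has two carbon neighbours in this picture, and I set them side by side: N3-C8 at the transition state, 1.50 Å, is shorter than N3-C4, 1.76 Å. For the two forming bonds I commit to one statement: at the transition state, N3-C4 is further along than C8-C5.

How far has each bond come? I go bond by bond: C8-C5 has made 11% of its change in bond order at the transition state, and N3-C4 has made 55% of its change in bond order. For the breaking one, N3-C8 has made 28% of its change in bond order. As one figure, the three forming and breaking bonds have made 31% of their change in bond order on average. The look of the saddle point, then: the blind forecast that the transition state would be central does not hold: the transition state is early.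

Energies now, the two outer ones to begin with. The product side gives a reaction energy that comes to -28.5 kcal/mol. The back reaction faces an 81.5 kcal/mol reverse barrier above the product. The forward climb is what remains, and the calculation gives a barrier above the separate reactants that comes to 53.0 kcal/mol. Against that figure, the blind forecast of 46.0 kcal/mol for the barrier came out 7.0 kcal/mol too low.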